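The methoxy member: `CO[C@@H:7]1[CH2:3][C:1](C(F)(F)F)=[N:8]1>>CO/[CH:7]=[N:8]\[C:1](C(F)(F)F)=[CH2:3]`. The formyl member: `O=C[C@@H:7]1[CH2:3][C:1](C(F)(F)F)=[N:8]1>>O=C/[CH:7]=[N:8]\[C:1](C(F)(F)F)=[CH2:3]`. The two reactions shown share their class: either one, taken from left to right as drawn, is a four-electron ring opening of a 1-azetine. A methoxy group on C7 in the methoxy member, a formyl group on C7 in the formyl member: that is the single change between the two structures. The left-hand side of each reaction is a four-membered ring of one nitrogen and three carbons. In it, N8 is double-bonded to C1, which bears a trifluoromethyl group; C1 is joined to the methylene carbon C3, C3 to C7, and C7 back to N8. The right-hand side of each reaction is an open chain with no ring: C7, N8, C1 and C3 stand in a row, with C3 as a methylene end. The bond changes are the same in both reactions. C3-C7 breaks. C3-C1 rises to a double bond. N8-C7 rises to a double bond. C1-N8 drops to a single bond. The changed group sits directly on C7, an atom whose bonds change, on each side: in the ring, on the carbon bonded to C3 and N8; in the chain, on the carbon double-bonded to N8. What is compared throughout is the electronic reaction energy in the gas phase; one definition serves both members: right-hand side less left-hand side, taken between the reactant and the product, each at its lowest located minimum; structures are not part of the comparison: reactants and products are those optimised at B3LYP-D3(BJ)/def2-SVP for both levels; lower means further towards the negative; at 1.0 kcal/mol or less apart, two reaction energies are too close to call. The methoxy member's reaction energy at B3LYP-D3(BJ)/def2-SVP amounts to -15.2 kcal/mol, the formyl member's to -6.1 kcal/mol; the difference comes to 9.1 kcal/mol, and the lower value belongs to the methoxy member. At ωB97M-V/def2-TZVP the methoxy member shows a reaction energy of -8.5 kcal/mol, the formyl member one of -1.0 kcal/mol, so that the methoxy member lies 7.5 kcal/mol lower. On paper, the formyl member's reaction forwards and the methoxy member's backwards add up to an exchange, whose energy is the formyl member's reaction energy less the methoxy member's. From B3LYP-D3(BJ)/def2-SVP to ωB97M-V/def2-TZVP, +6.7 kcal/mol is the shift of the methoxy member's reaction energy and +5.1 kcal/mol that of the formyl member's; the difference reads +9.1 kcal/mol at B3LYP-D3(BJ)/def2-SVP and +7.5 kcal/mol at ωB97M-V/def2-TZVP and so changes by 1.6 kcal/mol. The count for this class covers 399 pairs built from 336 reactions: the median shift of a reaction energy is 5.2 kcal/mol in size, the median change of a difference 0.8 kcal/mol; eight in ten differences change by 1.6 kcal/mol or less; 308 pairs can be ranked at B3LYP-D3(BJ)/def2-SVP, and at ωB97M-V/def2-TZVP the ranking is unchanged in 261, reversed in none and lost, as too close, in 47; that count includes this pair. Looking ahead to the next pair of this class, take the difference at ωB97M-V/def2-TZVP to be its value at B3LYP-D3(BJ)/def2-SVP: within 1.6 kcal/mol of that value eight times out of ten; in 261 of the 308 ranked pairs the lower member stays the same; for a single reaction energy the median shift is 5.2 kcal/mol, two times the difference's 0.8 kcal/mol or more; the accuracy of either level is not what these counts test. The rule, applied to this pair, misses by 1.6 kcal/mol, within the 1.6 kcal/mol allowed; the ranking is the same both times: the methoxy member lies lower at B3LYP-D3(BJ)/def2-SVP and at ωB97M-V/def2-TZVP.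

How often such an estimate holds was counted on some computed cases of the class; for further cases it may hold less often.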